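The ring of atoms in which the bonds change is read from the reaction `C[C:2](=O)[CH:9](N)[C:7](N)=[O:8]>>C[C:2](=O)[O:8]/[C:7](N)=[CH:9]\N`, and at the saddle point it holds four atoms: C2, C9, C7 and O8. The bonds that change in this step: a carbon-oxygen bond forms, a carbon-carbon bond breaks, a carbon-carbon single bond becomes a double bond and a carbon-oxygen double bond becomes a single bond; the members of its class, steps that start from one molecule, drawn from two public data sets and recomputed here, share this pattern. For the class it counts which bonds change and which of them share an atom, nothing else in the molecule; no member has more than 10 non-hydrogen atoms. The reactant is a chain of four carbons in which C9 stands between two carbonyl carbons. C2 is a ketone carbon: it bears a methyl group and a doubly bonded oxygen, and its third bond runs to C9. C9 is a saturated carbon with one hydrogen and one amino group. C7 is an amide carbon, bearing the second amino group and the doubly bonded oxygen O8. C2 and O8 share no bond in the reactant; C9 and C7 lie on the chain that links them. The oxygen on C2 is a different atom from O8, the atom that bonds to C2. The new bond C2-O8 forms and C2-C9 breaks, so the acetyl group passes from C9 to O8. C7-C9 rises to a double bond, and C7-O8 drops to a single bond. The product is an ester of acetic acid on an enol oxygen: C2 is its carbonyl carbon, O8 is the singly bonded oxygen between C2 and C7, C7 bears O8 and an amino group on the new double bond, and C9 at the other end of that bond bears its hydrogen and its amino group. The two barriers told here count from the minimum at the reactant end of the path; in this class one molecule passes through the saddle point; all at B3LYP-D3(BJ)/def2-SVP, geometries and harmonic frequencies too, as an ideal gas at 298.15 K and 1 atm. From electronic to Gibbs free energy a barrier adds three changes: zero-point energy, thermal enthalpy, and entropy times minus the temperature. A correction of -0.9 kcal/mol leads from this step's barrier of 61.6 kcal/mol in electronic energy to 60.7 kcal/mol in free energy. Four in five of 244 counted steps of the class show a correction from -3.2 kcal/mol to -0.4 kcal/mol, median -1.8 kcal/mol; this step's correction lies inside that range. For a further step of the class: its electronic barrier less 1.8 kcal/mol, margin 1.4 kcal/mol: enough in at least four of five counted steps. Checked on this step itself: 59.8 kcal/mol from the rule, 60.7 kcal/mol from the calculation, a distance of 0.9 kcal/mol, inside the margin.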